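The bonds that change are read from a single drawing: `[Rh+2:1]<-1<-2<-3<-4([O:3]C(C(C)(C)C)=[O:6])(<-[n:2]5c(-c6cccc[cH:5]6)c(nc(c5C#N)C#N)-c5ccccc5)<-[cH]5[cH]4[cH-]1[cH]2[cH]35>>[Rh+2:1]<-1<-2<-3<-4<-5([c:5]6c(-c7c(nc(C#N)c(C#N)[n:2]57)-c5ccccc5)cccc6)(<-[cH]5[cH]1[cH]4[cH-]2[cH]35)<-[O:3]=C([OH:6])C(C)(C)C` By the drawing, Rh1-C5 and H5-O6 form, and C5-H5 breaks. What happens here is a carbon-hydrogen cleavage at rhodium in which a bound carboxylate takes the hydrogen. The ligands of Rh1 at the start include cyclopentadienyl and pivalate. Both geometries and energies rest on the neural network potential OrbMol v2. The cyclopentadienyl ring sits side-on on the metal through all five of its carbons. The pivalate holds the metal through O3, while O6 is doubly bonded to the carboxylate carbon, which also carries a tertiary butyl group. A further partner on the metal is N2, a member of a six-membered ring with two nitrogen atoms and two nitrile groups. The ring carbon beside N2 carries the aryl ring that holds C5 and H5, and the next ring carbon carries a phenyl group. In the end form, Rh1, N2, C5 and the two carbons between N2 and C5 make a five-membered ring. The acid now present stays on the metal through O3, its carbonyl oxygen, with the former H5 on O6.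

The drawing leaves several things open. Does C5 already stand within reach of the metal in the starting form? At the start C5 is within reach of Rh1, a contact that is not drawn. How do the three moving contacts develop along the step? Before the step Rh1-C5 is 2.51 Å, at the saddle point 2.21 Å, after the step 2.02 Å. C5-H5 passes from 1.09 Å before the step to 1.29 Å in the transition state, and H5-O6 is 1.38 Å at the saddle point and 0.98 Å after the step. What happens to the contact between the metal and O3 meanwhile? Rh1-O3 is 2.02 Å before the step, 2.06 Å at the saddle point and 2.13 Å after the step. What angles frame the transfer of H5? At the transition state the angle C5-H5-O6 comes to 163°, and at the saddle point the angle O3-Rh1-C5 comes to 100°. How does the new five-membered ring take shape? The angle N2-Rh1-C5 is 77° at the saddle and 78° after the step. What is the total charge of the system, and does a partner ion accompany it? The system is a singly charged cation, treated without a counterion.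

OrbMol v2 approximates ωB97M-V/def2-TZVPD, and a small network trained at this level on similar steps corrected its electronic energies. Zero-point energy is left out of the electronic energies, and a hydrogen moves in this step. The zero is the starting form, with gas-phase electronic energy. The step requires a climb of 6.0 kcal/mol to the saddle point. The barrier rests on a single initial conformer. Which arrangement of the carboxylate sets the zero of this scale? The barrier is counted from the form with one free carboxylate arm, not from the chelate. The end lies 12.6 kcal/mol below the start, and the same profile gives 18.6 kcal/mol for the reverse step. Only this one step of the cycle was calculated.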